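In `CC[CH-:3][N+:9](C)(C)[CH2:4][CH3:5]>>CC[CH2:3][N:9](C)C.[CH2:4]=[CH2:5]`, the bond H5-C3 has to form, while H5-C5 and C4-N9 have to break. As drawn, from left to right, this step is an alpha',beta elimination of a free ammonium ylide over five centres, the ylide carbon taking the beta hydrogen, giving an alkene and a tertiary amine. The reactant `CC[CH-:3][N+:9](C)(C)[CH2:4][CH3:5]` is a single neutral molecule with two formal charges on adjacent atoms: N9 is positive and C3 is negative. N9 bears four carbon substituents: two methyl groups, C3 and C4. Besides N9, C3 bears one hydrogen and an ethyl group. C4 is a methylene joined to N9 and C5, and C5 is the methyl end of this ethyl group on nitrogen, with H5 among its three hydrogens. C5-C4 rises to a double bond in ethene, `[CH2:4]=[CH2:5]`. The amine `CC[CH2:3][N:9](C)C` is uncharged: N9 now bears three carbon substituents, and C3 is a methylene carrying the former H5. Both barriers are electronic energies in the gas phase, counted from the reactant at its lowest located minimum, on geometries from B3LYP-D3(BJ)/def2-SVP. At B3LYP/def2-SVP this step's barrier is 6.4 kcal/mol, at B3LYP-D3(BJ)/def2-SVP 5.9 kcal/mol: a move by -0.5 kcal/mol. Computed alike, 35 steps of its class show a median move of 0.0 kcal/mol; between -0.2 kcal/mol and +0.6 kcal/mol fall eight of ten moves: this step lies under the lower end of that span. Little comes from the class's median move, 0.0 kcal/mol, so look to the allowance; for a next step computed alike expect the barrier at B3LYP-D3(BJ)/def2-SVP within 0.6 kcal/mol of its barrier at B3LYP/def2-SVP plus the class's median: among the steps counted the allowance covered eight of ten or more. By themselves this step's two barriers differ by 0.5 kcal/mol; once the median is added the distance is 0.5 kcal/mol (the sum: 6.4 kcal/mol): within the allowance; that allowance is the span's longer side from the median: a step can lie beyond the end nearer the median and within the allowance. This step is one of the 35 steps counted.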